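`O=[C:6]=[C:3](Br)Br.C[C:9]#[CH:4]>>C[C:9]1=[CH:4][C:3](Br)(Br)[C:6]1=O`

`COC[C:3](COC)=[C:6]=O.C[C:9]#[CH:4]>>COC[C:3]1(COC)[C:6](=O)[C:9](C)=[CH:4]1`

Read from left to right, both reactions drawn here are of one class: each is a [2+2] cycloaddition of a ketene with an alkyne to a cyclobutenone.

One swap separates the two drawings: the two bromine atoms on C3 of the bromo member's ketene are two methoxymethyl groups in the methoxymethyl member. Everything else in the drawings is shared. The bromo member starts from dibromoketene, the methoxymethyl member from the ketene carrying the two ether side chains; in each, C3 is double-bonded to C6, and C6 carries the carbonyl oxygen. The partner in both is propyne, whose triple bond runs between C9, which bears the methyl group, and C4, which bears the terminal hydrogen. In both reactions C3-C4 forms and C6-C9 forms. C3-C6 drops to a single bond, and C9-C4 drops to a double bond. No bond breaks outright. The changed groups stand directly on a reacting atom: C3 gains a bond to C4 and keeps both of its substituents. In the methoxymethyl member each side chain reaches C3 through its methylene carbon, with the ether oxygen bonded to that carbon. Each product is a four-membered ring ketone. Its ring runs C3, C4, C9, C6, with the carbonyl at C6, the methyl group on C9, a hydrogen on C4, and the two bromine atoms or the two methoxymethyl groups on C3.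

Gaps of 1.0 kcal/mol or less are left uncalled; no structure is optimised anew for the other kind of energy: geometries and harmonic frequencies are those of B3LYP-D3(BJ)/def2-SVP; all barriers here come from one level, B3LYP-D3(BJ)/def2-SVP, in the gas phase; both members' barriers are counted from the separated molecules; for the free energies every molecule counts as an ideal gas at 1 atm and 298.15 K; from two separated molecules a barrier in free energy also counts the free motion that is lost when the two move as one at the saddle point, which the electronic energy leaves out.

The bromo member's barrier stands at 16.8 kcal/mol and the methoxymethyl member's at 25.9 kcal/mol in electronic energy; the bromo member's is the lower by 9.1 kcal/mol.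

For the bromo member the barrier in free energy is 28.5 kcal/mol, for the methoxymethyl member it is 38.4 kcal/mol, a gap of 9.9 kcal/mol with the bromo member as the lower.

The barriers move by +11.7 kcal/mol for the bromo member and by +12.5 kcal/mol for the methoxymethyl member between electronic energy and free energy; taken as the methoxymethyl member's barrier less the bromo member's, the gap is +9.1 kcal/mol in electronic energy and +9.9 kcal/mol in free energy, a move of 0.8 kcal/mol.

Taking the counted pairs of the class together, 66 pairs of 59 reactions, barriers move by 11.6 kcal/mol in the median, gaps by 1.0 kcal/mol, each taken without its sign; in eight of ten pairs the gap moves by 1.9 kcal/mol at most; the order that is called in electronic energy, in 57 pairs, stands in free energy in 51, is turned round in none and is too close to call in 6; the count takes in this pair too.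

With a further pair of the class in view, take the gap in electronic energy as the estimate of the gap in free energy, usually to within 1.9 kcal/mol; against a gap's 1.0 kcal/mol, a barrier's own median move is 11.6 kcal/mol: twice as much or more; the 1.9 kcal/mol comes from the spread of the gaps' moves and says nothing of the error of the harmonic treatment.

For this pair the gap's move is 0.8 kcal/mol: within the 1.9 kcal/mol that covers eight cases of ten; the pair's order holds: the bromo member has the lower barrier in electronic energy and in free energy.

How often such an estimate holds was counted on some computed cases of the class; for further cases it may hold less often.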